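What do these two molecules become, and which atoms join up?

Start from the drawing, `C[C:9]#[N+:5][CH2-:3].COC[N:4]=[CH2:8]>>COC[N:4]1[CH2:3][N:5]=[C:9](C)[CH2:8]1`. As drawn, from left to right, this step is a 1,3-dipolar cycloaddition of a nitrile ylide to an imine. The nitrile ylide has a methyl group on C9 and, at its other end, C3, a methylene end with the formal negative charge; N5 between them carries the formal positive charge. The imine has two hydrogens on C8, and N4 bears a methoxymethyl group. On the right stands one neutral molecule, a five-membered ring with two nitrogen atoms. Two bonds are new there: C9-C8 forms between the ylide's methyl-bearing carbon and the imine carbon, and C3-N4 forms between the methylene end and the imine nitrogen. C8-N4 drops to a single bond. The triple bond of the ylide is gone too, and a double bond stands in its place, inside the ring.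

Reaction energies are differences between the separate, relaxed molecules of the two sides; all energies are electronic energies in the gas phase; the geometries come from B3LYP-D3(BJ)/def2-SVP and stay the same at both levels. This step's reaction energy is -69.3 kcal/mol at M06-2X/def2-TZVP and -72.3 kcal/mol at ωB97M-V/def2-TZVP; that is a shift of -3.0 kcal/mol. Over 45 counted steps of this class, shifts run from -3.1 kcal/mol to -2.2 kcal/mol in eight cases of ten, with a median of -2.6 kcal/mol; this step, one of those counted, lies inside that span. Given a further step of the class, take 2.6 kcal/mol off its reaction energy at M06-2X/def2-TZVP to estimate the one at ωB97M-V/def2-TZVP, give or take 0.5 kcal/mol, as far as that span reaches from the median; such a margin covers the move from one level to the other and says nothing of the error left at the second. For this step the rule yields -69.3 kcal/mol less 2.6 kcal/mol, that is -71.9 kcal/mol; the value computed at ωB97M-V/def2-TZVP is -72.3 kcal/mol; the difference, 0.4 kcal/mol, is inside the margin.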